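`N[c:4]1[n:5][c:6](O)o[cH:2]1`

All four members share one ring: a five-membered oxazole that carries an amino group on C4, a hydrogen on C2 and a ring oxygen between C2 and C6. N5 lies between C4 and C6. The hydroxy member shows the change as drawn: `N[c:4]1[n:5][c:6](O)o[cH:2]1>>N[C:4]1=[N:5][C:6]2(O)O[CH:2]21`. One new bond, C6-C2, forms across the ring. The product therefore holds two fused small rings that share this bond: a three-membered ring made of C6, C2 and the ring oxygen, and a four-membered ring made of C2, C4, N5 and C6. In the drawn product the double bond of the four-membered ring lies between C4 and N5, and both C6 and C2 have four single bonds. No bond of the ring breaks.

The members differ only in the group on C6, which is one of the two atoms joined by the new bond. In `N[c:4]1[cH:2]o[c:6](O)[n:5]1` that group is a hydroxy group, bound to C6 through its oxygen. In `N[c:4]1[cH:2]o[c:6](CO)[n:5]1` it is a hydroxymethyl group and in `N[c:4]1[cH:2]o[c:6](C(=O)O)[n:5]1` a carboxy group; both are bound to C6 through carbon, a saturated carbon in the one case and a carbonyl carbon in the other. In `N[c:4]1[cH:2]o[cH:6][n:5]1` the position bears hydrogen alone. As drawn, the members fall into three groups by the atom attached to C6: oxygen, carbon, hydrogen. In three members the product has a carbon without hydrogen at C6; in the hydrogen member C6 keeps its hydrogen. The amino group on C4 and the hydrogen on C2 are the same throughout.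

From the structures alone, a forecaster reasoned that a group conjugated with the oxazole would stabilise the reactant and that this conjugation would be given up once C6 turns tetrahedral. Such a group should then raise the barrier. The forecaster thought that the hydroxy group would be the strongest case, with an oxygen lone pair feeding into the position between the ring nitrogen and the ring oxygen. The carboxy group was expected to conjugate too, but the forecaster argued that the ring would have little to give to it. The forecaster judged that the hydroxymethyl group would act as a saturated spectator and should stand just above the unsubstituted case. Hydrogen was expected to carry none of these costs.

To weigh the four against each other, energies are needed, and their convention comes first: the level is ωB97M-V/def2-TZVP//B3LYP-D3(BJ)/def2-SVP in the gas phase and the energies are given in electronic energy, unless something else is named; a barrier is counted from the minimum at the reactant end of the path. On the ranking of the four barriers, the blind forecast that the barriers would rise in the order the hydrogen member, the hydroxymethyl member, the carboxy member and the hydroxy member does not hold: in rising order of the barrier in electronic energy above the minimum at the reactant end of the path at ωB97M-V/def2-TZVP//B3LYP-D3(BJ)/def2-SVP in the gas phase: the hydroxy member, 73.2 kcal/mol; the hydroxymethyl member, 79.3 kcal/mol; the hydrogen member, 85.2 kcal/mol, and the carboxy member, 85.5 kcal/mol, about the same. Across the members the calculation finds a range of 12.3 kcal/mol between the lowest and the highest value of the barrier in electronic energy above the minimum at the reactant end of the path at ωB97M-V/def2-TZVP//B3LYP-D3(BJ)/def2-SVP in the gas phase in the series.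

Which other quantity changes from member to member along with these values? One candidate is the energy of the bicyclic product relative to the oxazole, and the computed values stand in rising order of the reaction energy in electronic energy between the minima at the two ends of the path at ωB97M-V/def2-TZVP//B3LYP-D3(BJ)/def2-SVP in the gas phase: the hydroxymethyl member, 53.4 kcal/mol; the carboxy member, 56.2 kcal/mol, and the hydrogen member, 57.1 kcal/mol, about the same; the hydroxy member, 59.3 kcal/mol. Does the reaction energy go along with the barrier here? Among the four members, in three of the five pairs that differ in both, the lower barrier in electronic energy above the minimum at the reactant end of the path at ωB97M-V/def2-TZVP//B3LYP-D3(BJ)/def2-SVP in the gas phase goes with the higher reaction energy between the minima at the two ends of the path, in the other two with the lower: the two do not go one way together.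

Next comes the geometry of the saddle point, read at the bond that closes. The optimised structures stand in rising order of the length of C6-C2 at the transition state: the hydroxy member, 1.75 Å; the carboxy member, 1.88 Å, and the hydroxymethyl member, 1.89 Å, and the hydrogen member, 1.90 Å, about the same. On the position along the path, the transition state of the hydroxy member is central, whereas the transition state of the hydrogen member is early. For the two members with carbon on C6, the transition state of the hydroxymethyl member is early and the transition state of the carboxy member is early.

The last quantity is the distribution of charge over the two carbons that become joined. A word on definitions: by bond order is meant the Wiberg bond order in the IAO basis, by charge the IAO charge, at B3LYP-D3(BJ)/def2-SVP. At the carbon that bears only hydrogen in every member, the values stand in rising order of the charge on C2 at the transition state: the hydrogen member, -0.28 e, and the hydroxymethyl member, -0.27 e, about the same; the hydroxy member, -0.24 e; the carboxy member, -0.21 e. At the carbon that bears the varied group, they stand in rising order of the charge on C6 at the transition state: the hydrogen member, 0.37 e; the carboxy member, 0.43 e; the hydroxymethyl member, 0.48 e; the hydroxy member, 0.62 e. Does the charge on C6 at the transition state go along with the barrier? Among the four members, in every pair that differs in both, the lower barrier in electronic energy above the minimum at the reactant end of the path at ωB97M-V/def2-TZVP//B3LYP-D3(BJ)/def2-SVP in the gas phase goes with the more positive charge on C6 at the transition state.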